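Look first at what hangs on the reacting atoms. In `CC(C)(C)[CH:3]=[C:8]=O` a tert-butyl group sits on C3, and C3 is double-bonded to the ketene carbon C8. In `COC=[C:5]=[O:6]` the carbon next to C5 carries a methoxy group, and C5 is double-bonded to O6. The two combine as `CC(C)(C)[CH:3]=[C:8]=O.COC=[C:5]=[O:6]>>CO/C=[C:5]1\[C@@H:3](C(C)(C)C)[C:8](=O)[O:6]1`. The step drawn here, read from left to right, is a [2+2] cycloaddition of two ketenes to a 4-alkylidene beta-lactone (the diketene type). C3-C5 and C8-O6 are the new bonds, while C3-C8 drops to a single bond and C5-O6 drops to a single bond. The product carries a four-membered ring, and the methoxy-bearing carbon hangs on that ring by a double bond.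

From these structures the forecaster reasoned that C3 would attack C5 and that O6 would then close onto C8. It reasoned that the tert-butyl group would raise the energy by getting in the way of the approach to C5. It reasoned that the methoxy group would push electron density into C5 and make that carbon a poorer electrophile. The forecaster expected both effects to lift the barrier above that of the unsubstituted parent dimerization. For the whole step the forecaster expected a ketene dimerization of this kind to run clearly downhill. It reasoned that conjugation in the enol ether would stabilize the product somewhat. It thought that the four-membered ring and the contact between the tert-butyl group and the exocyclic substituent would take some of that back.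

Now the climb itself. Unless something else is named, an energy here is an electronic energy at ωB97M-V/def2-TZVP on geometries from B3LYP-D3(BJ)/def2-SVP in the gas phase, and a barrier is counted from the separated molecules. The calculation finds a 13.8 kcal/mol barrier in electronic energy above the separated molecules at ωB97M-V/def2-TZVP//B3LYP-D3(BJ)/def2-SVP in the gas phase. The blind forecast of 30.0 kcal/mol for the barrier in electronic energy above the separated molecules at ωB97M-V/def2-TZVP//B3LYP-D3(BJ)/def2-SVP in the gas phase lies 16.2 kcal/mol over the calculated value.

Zero-point energy is the vibrational energy a molecule keeps even at absolute zero. With that term included, the calculation has a 15.5 kcal/mol barrier in electronic energy with zero-point energy above the separated molecules at ωB97M-V/def2-TZVP//B3LYP-D3(BJ)/def2-SVP in the gas phase. Next in line is a 14.8 kcal/mol barrier in enthalpy above the separated molecules at ωB97M-V/def2-TZVP//B3LYP-D3(BJ)/def2-SVP in the gas phase. Then comes a 29.1 kcal/mol barrier in free energy (harmonic, 1 atm) above the separated molecules at ωB97M-V/def2-TZVP//B3LYP-D3(BJ)/def2-SVP in the gas phase. A different handling of the low modes gives a 29.2 kcal/mol barrier in free energy (low modes after Grimme, 1 atm) above the separated molecules at ωB97M-V/def2-TZVP//B3LYP-D3(BJ)/def2-SVP in the gas phase. With the standard state moved, the two stand as a 27.2 kcal/mol barrier in free energy (harmonic, 1 M) above the separated molecules at ωB97M-V/def2-TZVP//B3LYP-D3(BJ)/def2-SVP in the gas phase and a 27.3 kcal/mol barrier in free energy (low modes after Grimme, 1 M) above the separated molecules at ωB97M-V/def2-TZVP//B3LYP-D3(BJ)/def2-SVP in the gas phase.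

So far the count has started from the two molecules apart. The two partners can also meet before they react, and that gives a second starting point. This second count yields an 18.1 kcal/mol barrier in electronic energy above the complex of the two partners at ωB97M-V/def2-TZVP//B3LYP-D3(BJ)/def2-SVP in the gas phase. Beside it stands a 23.5 kcal/mol barrier in free energy (harmonic, 1 atm) above the complex of the two partners at ωB97M-V/def2-TZVP//B3LYP-D3(BJ)/def2-SVP in the gas phase.

The gap between the two starting points has a number of its own. Counted from the complex of the two partners the barrier in electronic energy at B3LYP-D3(BJ)/def2-SVP in the gas phase is 6.8 kcal/mol higher than counted from the separated molecules. One caution: in a basis of this size each partner borrows the other's basis functions once the two are close, which lowers the complex and the transition state by a few kcal/mol against the separated molecules (basis-set superposition).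

That leaves the place where the step ends up. The path runs to a -36.4 kcal/mol reaction energy in electronic energy between the minima at the two ends of the path at ωB97M-V/def2-TZVP//B3LYP-D3(BJ)/def2-SVP in the gas phase. Beside it stands a -40.7 kcal/mol reaction energy in electronic energy between the separate, relaxed molecules of the two sides at ωB97M-V/def2-TZVP//B3LYP-D3(BJ)/def2-SVP in the gas phase. For comparison there is a -35.0 kcal/mol reaction energy in electronic energy between the minima at the two ends of the path at B3LYP-D3(BJ)/def2-SVP in the gas phase. On the overall energy change, the blind forecast of -24.0 kcal/mol for the reaction energy in electronic energy between the separate, relaxed molecules of the two sides at ωB97M-V/def2-TZVP//B3LYP-D3(BJ)/def2-SVP in the gas phase lies 16.7 kcal/mol over the calculated value.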